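What bonds change when benzoylketene combines with trifluoroacetaldehyde, and what barrier does the calculation give for that step? The reaction as drawn is `c1ccc([C:4]([CH:7]=[C:5]=[O:2])=[O:9])cc1.FC(F)(F)[CH:8]=[O:6]>>FC(F)(F)[C@H:8]1[O:9][C:4](c2ccccc2)=[CH:7][C:5](=[O:2])[O:6]1`, and its groups can be read off the structures: a benzoyl group sits on C7, with a phenyl group on its carbonyl carbon C4, and C7 also carries one hydrogen and the ketene carbon C5, which bears O2. In the aldehyde, C8 carries one hydrogen and a trifluoromethyl group, and O6 is its carbonyl oxygen. The step drawn here, read from left to right, is a [4+2] cycloaddition of an alpha-oxoketene with a carbonyl compound to a 1,3-dioxin-4-one. The ketene offers a chain of four atoms, O9, C4, C7 and C5: O9 is double-bonded to C4, C7 is single-bonded to C4 and double-bonded to C5, and C5 is double-bonded to O2. The aldehyde offers two atoms, C8 and O6, joined by a double bond. Two bonds form, both between the partners. O9-C8 joins the benzoyl oxygen to the aldehyde carbon, and C5-O6 joins the ketene carbon to the aldehyde oxygen. The remaining drawn changes lie inside the partners. O9-C4 drops to a single bond, C4-C7 rises to a double bond, C7-C5 drops to a single bond, and C8-O6 drops to a single bond. The product carries a new six-membered ring of O9, C4, C7, C5, O6 and C8. In it C4 bears the phenyl group and a double bond to C7, C5 bears O2 as a carbonyl oxygen, and C8, now a stereocentre, bears two ring oxygens, the hydrogen and the trifluoromethyl group. On geometries from B3LYP-D3(BJ)/def2-SVP throughout: electronic energies in the gas phase, with barriers from the complex of the two partners. At B3LYP-D3(BJ)/def2-SVP the saddle point lies 5.3 kcal/mol below the separated molecules and above the complex to which they first bind, 9.1 kcal/mol below them: the barriers here count from that complex. The depth of the complex is no sharp number here: in a double-zeta basis close partners borrow each other's basis functions, and that lowers both the complex and the transition state by a few kcal/mol against the separated molecules. 3.8 kcal/mol at B3LYP-D3(BJ)/def2-SVP, 5.6 kcal/mol at B3LYP-D3(BJ)/def2-TZVP: this step's barrier moves by +1.8 kcal/mol between the two. Over 248 steps of the class, computed alike, that change has a median of +1.7 kcal/mol; its middle eight tenths run from +0.8 kcal/mol to +2.4 kcal/mol: this step lies inside that span. The barrier at B3LYP-D3(BJ)/def2-SVP with the class's median added came within 0.9 kcal/mol of the barrier at B3LYP-D3(BJ)/def2-TZVP in eight of ten or more of these steps: allow for as much on a next step of the class. For this step too the sum came within the allowance: 5.5 kcal/mol, 0.1 kcal/mol from its barrier at B3LYP-D3(BJ)/def2-TZVP; with nothing added the two barriers lie 1.8 kcal/mol apart; this step is one of the 248 steps counted.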